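`O=c1o[cH:7][cH:8][cH:6][cH:9]1.C/[CH:2]=[CH:3]/Br>>C[C@@H:2]1[C@@H:7]2OC(=O)[C@@H:9]([CH:6]=[CH:8]2)[C@H:3]1Br`

`O=c1o[cH:7][cH:8][cH:6][cH:9]1.C/[CH:3]=[CH:2]/C>>C[C@@H:3]1[C@H:9]2C(=O)O[C@H:7]([CH:8]=[CH:6]2)[C@H:2]1C`

The pair shown is made of two reactions of a single class: from left to right as drawn, a Diels-Alder reaction of a 2-pyrone with an alkene each time.

Both reactions have the pyrone on the left-hand side, a six-membered ring of five carbons and one oxygen that carries a carbonyl oxygen. In this ring C7 is bonded to the ring oxygen and C9 to the carbonyl carbon; C8-C7 and C9-C6 are drawn as double bonds, joined by the single bond C6-C8. Beside the pyrone stands an alkene with the double bond C3-C2. In the bromo member this alkene carries a methyl group on C2 and a bromine atom on C3; in the methyl member it carries a methyl group on C2 and another on C3. The right-hand side of each reaction is one bicyclic molecule. Two bonds are new there: C9-C3 forms and C7-C2 forms. No bond is gone entirely: C3-C2 drops to a single bond, C9-C6 drops to a single bond, C8-C7 drops to a single bond, and C6-C8 rises to a double bond. The one group changed is the group on C3: bromine in the bromo member, methyl in the methyl member. On each side of both reactions it sits directly on C3, an atom whose bonds change: on the left-hand side C3 belongs to the double bond, and on the right-hand side C3 is singly bonded to C2 and C9.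

What is compared throughout is the electronic reaction energy in the gas phase; at neither level is a structure relaxed again: reactants and products stand as optimised at B3LYP-D3(BJ)/def2-SVP; two reaction energies within 1.0 kcal/mol of each other are too close to call; otherwise the more negative one is named as the lower; one definition serves both members: right-hand side less left-hand side, taken between the separate, relaxed molecules of the two sides.

At B3LYP-D3(BJ)/def2-SVP the bromo member shows a reaction energy of -26.4 kcal/mol, the methyl member one of -25.1 kcal/mol; the bromo member's reaction energy is the lower of the two, by 1.3 kcal/mol.

At B3LYP-D3(BJ)/def2-TZVP the reaction energy of the bromo member is -20.2 kcal/mol and that of the methyl member -18.7 kcal/mol: the bromo member is lower in reaction energy by 1.5 kcal/mol.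

The difference, the methyl member's reaction energy less the bromo member's, is itself a reaction energy: that of a formal exchange, the methyl member's reaction run forwards and the bromo member's run backwards.

As the level changes, the bromo member's reaction energy shifts by +6.2 kcal/mol, the methyl member's by +6.4 kcal/mol; the difference between the two changes by 0.2 kcal/mol, from +1.3 kcal/mol to +1.5 kcal/mol.

The count for this class covers 178 pairs built from 125 reactions: the median sizes are 6.5 kcal/mol for the shift of a reaction energy and 0.4 kcal/mol for the change of a difference; in eight pairs out of ten the change stays at 0.8 kcal/mol or less; ranking is possible at B3LYP-D3(BJ)/def2-SVP for 124 pairs: at B3LYP-D3(BJ)/def2-TZVP the ranking comes out the same in 114, opposite in none, too close to call in 10; this pair is part of that count.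

Given a further pair from this class, carry the difference at B3LYP-D3(BJ)/def2-SVP over unchanged; eight times out of ten the difference at B3LYP-D3(BJ)/def2-TZVP lies within 0.8 kcal/mol of that; in 114 of the 124 ranked pairs the lower member stays the same; single reaction energies are shifted at least twice as much, 6.5 kcal/mol against 0.4 kcal/mol in the median; whether either level is right in itself, these counts do not say.

This pair's own difference changes by 0.2 kcal/mol between the two settings, within the rule's 0.8 kcal/mol; the ranking is the same both times: the bromo member lies lower at B3LYP-D3(BJ)/def2-SVP and at B3LYP-D3(BJ)/def2-TZVP.

How often such an estimate holds was counted on some computed cases of the class; for further cases it may hold less often.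

With the geometries unchanged, a better level, ωB97M-V/def2-TZVP, gives reaction energies of -31.1 kcal/mol for the bromo member and -30.3 kcal/mol for the methyl member.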